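Notes on this step: `C=[C:3](C)[CH:4](C)[CH:2](C)[CH:8]=O>>C/[CH:2]=[CH:4]/C.C=[C:3](C)[CH:8]=O`.

The forecaster thought of a thermal fragmentation in which the formyl carbon C8 migrates from C2 to the alkene carbon C3. From the drawing alone, C3-C8 forms, C4-C3 and C2-C8 break, and C4-C2 rises to a double bond. The forecaster pictured C2, C4, C3 and C8 closing a four-centre array. It judged that array orbitally unfavourable for a concerted bond exchange. It reasoned that trading two carbon-carbon sigma bonds in such an array would be costly. The forecaster argued that conjugation developing between C3 and C8 would not repay the loss of a strong carbon-carbon bond since bonding to C3 would still be weak. The forecaster concluded that the barrier would sit in the range of concerted sigma-bond metatheses. At the saddle the forecaster expected the departing C2-C8 to be stretched considerably and the forming C3-C8 to be still long. The forecaster assumed that the bonding changes would be roughly balanced; it concluded that the transition state would be central.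

Now to the calculation, beginning with the overall form of the path: the path has a single stage. The saddle point carries a single imaginary frequency of 881i cm-1.

Geometry next. The forming bond ends up as C3-C8 measuring 1.48 Å at the product end of the path, and the optimised structure has C3-C8 measuring 1.74 Å at the transition state. The forecast of 2.25 Å for C3-C8 came out 0.51 Å too long.

Turning to the bond that leaves C8, the reactant holds C2-C8 measuring 1.52 Å at the reactant end of the path, and the computed structure has C2-C8 measuring 1.67 Å at the transition state. On this bond, the forecast of 2.10 Å for C2-C8 came out 0.43 Å too long.

The third bond goes from C4-C3 measuring 1.53 Å at the reactant end of the path to C4-C3 measuring 2.12 Å at the transition state. C2-C8 at the transition state, 1.67 Å, is shorter than C4-C3, 2.12 Å.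

Now for how far each bond has come, with the terms fixed for later reading: by bond order is meant the Wiberg bond order in the IAO basis, by charge the IAO charge, at B3LYP-D3(BJ)/def2-SVP. The three bonds of the exchange show a C3-C8 bond order of 0.66 at the transition state, a C4-C3 bond order of 0.33 and a C2-C8 bond order of 0.72. Between the two butene carbons stands a C4-C2 bond order of 1.13. C3-C8 has made 64% of its change in bond order, and C4-C3 has made 67% of its change in bond order. C2-C8 has made 26% of its change in bond order. On average the three forming and breaking bonds stand at 52% of their change in bond order. As for where the saddle sits on the path, the blind forecast that the transition state would be central holds: the saddle point is central. Along the path C2-C8 lags behind C3-C8, and along the path C2-C8 lags behind C4-C3. The computed structure has a synchronicity of 0.75 at the transition state.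

Among the charges, the calculation has C8 with a charge of 0.27 e at the reactant end of the path and then C8 with a charge of 0.21 e at the transition state.

Last comes the energy. What follows is electronic energy at M06-2X/def2-TZVP on geometries from B3LYP-D3(BJ)/def2-SVP in the gas phase wherever nothing else is named, with each barrier counted from the minimum at the reactant end of the path. The calculation gives a 13.6 kcal/mol reaction energy in electronic energy between the minima at the two ends of the path at M06-2X/def2-TZVP//B3LYP-D3(BJ)/def2-SVP in the gas phase. For the climb itself, the computed figure is an 82.4 kcal/mol barrier in electronic energy above the minimum at the reactant end of the path at M06-2X/def2-TZVP//B3LYP-D3(BJ)/def2-SVP in the gas phase. The blind forecast of 55.0 kcal/mol for the barrier in electronic energy above the minimum at the reactant end of the path at M06-2X/def2-TZVP//B3LYP-D3(BJ)/def2-SVP in the gas phase came out 27.4 kcal/mol too low.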